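Which bonds change in `C[N:5]1[C:4](=O)[CH2:9][C@H:1]1N>>N[CH:1]=[CH2:9].C[N:5]=[C:4]=O`, and how high is the barrier of this step?

Two bonds have to break, C9-C4 and C1-N5. C1-C9 rises to a double bond and N5-C4 rises to a double bond; no bond has to be made between atoms that stand apart in the reactant. Its class: steps of two public data sets, computed anew, in which bonds between the same elements form, break and change their order in the same pattern.

The reactant is a four-membered cyclic amide, a beta-lactam, whose ring runs from N5 to C4, on to C9, on to C1 and back to N5. N5 is the ring nitrogen: it carries a methyl group and is bonded to both C4 and C1. C4 is the carbonyl carbon, double-bonded to its oxygen, with C9 as its other ring neighbour. C9 is a methylene carbon with two hydrogens, lying between C4 and C1. C1 carries one hydrogen and an amino group, and the drawing marks it as the stereocentre of the molecule. The amino group, the methyl group and the carbonyl oxygen stay on the atoms that bear them. The two bonds that break lie opposite each other in the ring, with C1 and C9 on one side of the cut and N5 and C4 on the other. At the saddle point the reacting atoms form a ring of four atoms. Two molecules result. One is vinylamine, in which C1 bears the amino group and one hydrogen, C9 is a methylene end, and the stereocentre is gone. The other is methyl isocyanate, in which C4 bears the oxygen and N5 the methyl group.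

Counted from the minimum at the reactant end of the path: electronic energies, gas phase, geometries from B3LYP-D3(BJ)/def2-SVP throughout. Between B3LYP/def2-SVP and B3LYP-D3(BJ)/def2-SVP this step's barrier moves by +0.1 kcal/mol: from 35.1 kcal/mol to 35.2 kcal/mol. Its class, 85 steps computed alike, has a median of -0.5 kcal/mol for that change, with eight of ten from -0.8 kcal/mol to +0.1 kcal/mol: this step lies at the upper edge of that span. The class's median move, -0.5 kcal/mol, is small: what counts on a next step of this class computed alike is the allowance: the barrier at B3LYP/def2-SVP with the median added came within 0.6 kcal/mol of the barrier at B3LYP-D3(BJ)/def2-SVP in eight of ten or more of these steps. For this step the sum is 34.6 kcal/mol and the barrier at B3LYP-D3(BJ)/def2-SVP 35.2 kcal/mol: 0.6 kcal/mol apart, within the allowance; taken as it is, the barrier at B3LYP/def2-SVP misses that at B3LYP-D3(BJ)/def2-SVP by 0.1 kcal/mol; this step is one of the 85 steps counted.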